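`N#C[C:8]1(C#N)[CH2:4][N:9]1c1ccccc1Cl`

A: C8-C4 breaks and N9-C4 gains double-bond character. For one member the step reads `N#C[C:8]1(C#N)[CH2:4][N:9]1c1ccccc1Cl>>N#C[C-:8](C#N)[N+:9](c1ccccc1Cl)=[CH2:4]`.

B: What does the reactant look like?

A: Each reactant is a three-membered ring of two carbons and one nitrogen. C8 carries two cyano groups, and C4 is the ring methylene. As drawn, the open product has a formal plus charge on N9 and a formal minus charge on C8.

B: And what separates the two reactions?

A: The group on N9. One reactant is `N#C[C:8]1(C#N)[CH2:4][N:9]1c1ccccc1Cl`, the 2-chlorophenyl member, and the other is `N#Cc1cccc([N:9]2[CH2:4][C:8]2(C#N)C#N)c1`, the 3-cyanophenyl member. In the first, chlorine stands on the benzene carbon next to the one bonded to N9. In the second, a cyano group stands on the benzene carbon beyond that neighbour.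

B: Then the change sits directly on a reacting atom.

A: Yes. N9 is one end of N9-C4, and it is bonded to both ends of C8-C4.

B: That leaves three open questions. Does swapping this group alter the barrier, and by how much? Does the transition state keep its place on the path? Does the energy of the whole step alter?

A: Take the barrier. Barriers are counted from the reactant at its lowest located minimum; unless something else is named they are given in electronic energy, in the gas phase, at ωB97M-V/def2-TZVP//B3LYP-D3(BJ)/def2-SVP. The calculation finds that from the 3-cyanophenyl member to the 2-chlorophenyl member the barrier in electronic energy above the reactant at its lowest located minimum at ωB97M-V/def2-TZVP//B3LYP-D3(BJ)/def2-SVP in the gas phase goes up by 1.3 kcal/mol, from 33.4 kcal/mol to 34.7 kcal/mol.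

B: Now the structures at the saddle point. The bond that breaks is C8-C4. How long is it in each member, and what charge sits on C8, the atom that ends up with the formal minus charge?

A: By bond order is meant the Wiberg bond order in the IAO basis, by charge the IAO charge, at B3LYP-D3(BJ)/def2-SVP. In the optimised structures, the two members are about the same in the C8-C4 distance and the charge on C8, all at the transition state.

B: And C4, the atom shared by both changing bonds?

A: The computed structures show C4 with a charge of -0.10 e at the transition state of the 3-cyanophenyl member, and beside it C4 with a charge of -0.08 e at the transition state of the 2-chlorophenyl member.

B: Where does each saddle point stand between the ring and the open form?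

A: For the first member, the transition state of the 3-cyanophenyl member is central. For the second, the transition state of the 2-chlorophenyl member is late.

B: Then the end of the step, with the ring gone and the formal charges in place. Where does it lie?

A: By the calculation, the reaction energy in electronic energy between the separate, relaxed molecules of the two sides at ωB97M-V/def2-TZVP//B3LYP-D3(BJ)/def2-SVP in the gas phase for the 3-cyanophenyl member, 8.4 kcal/mol, and that for the 2-chlorophenyl member, 8.3 kcal/mol, are about the same.

B: One last look at the barriers. What does the method behind the geometries give for this pair?

A: In the calculation, the barrier in electronic energy above the reactant at its lowest located minimum at B3LYP-D3(BJ)/def2-SVP in the gas phase for the 3-cyanophenyl member, 25.2 kcal/mol, is lower than that for the 2-chlorophenyl member, 26.4 kcal/mol.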